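`O=C1CC[N+:4](=[CH2:7])[N-:2]1.Fc1c(F)c(F)c([C:3]#[CH:8])c(F)c1F>>O=C1CC[N:4]2[CH2:7][C:3](c3c(F)c(F)c(F)c(F)c3F)=[CH:8][N:2]12`

`O=C1CC[N+:4](=[CH2:7])[N-:2]1.Fc1cccc([C:3]#[CH:8])c1>>O=C1CC[N:4]2[CH2:7][C:3](c3cccc(F)c3)=[CH:8][N:2]12`

Read from left to right, both reactions drawn here are of one class: each is a 1,3-dipolar cycloaddition of an azomethine imine to an alkyne.

The single change between the two structures is the aryl group on C3: a pentafluorophenyl ring in the pentafluorophenyl member, a 3-fluorophenyl ring in the 3-fluorophenyl member. C3 is one of the reacting atoms and gains a bond, so the changed group stands directly on an atom of the new ring. In the pentafluorophenyl member all five open ring positions carry fluorine; in the 3-fluorophenyl member one fluorine stands at a meta position of the ring and the other four open positions carry hydrogen.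

The partner of the alkyne is the same azomethine imine in both members. It is a five-membered ring of two adjacent nitrogens, a carbonyl carbon and two methylene carbons. N2 bears the negative formal charge and is bonded to the carbonyl carbon; N4 bears the positive formal charge and is joined by a double bond to the exocyclic methylene carbon C7. The alkyne in each member is terminal: C8 carries the hydrogen, C3 the aryl group. In both reactions two bonds form, C7-C3 and N2-C8, and no bond is drawn as breaking. C7-N4 drops to a single bond, and C3-C8, triple in the alkyne, is a double bond in the product. Each product is a neutral bicycle of two five-membered rings that share the nitrogen-nitrogen bond, with the aryl group on one carbon of the carbon-carbon double bond in the newly closed ring.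

The two barriers have the same kind of zero: the separated molecules; which barrier is the lower is said only for gaps over 1.0 kcal/mol; the energies in both media rest on the geometries optimised in the gas phase; every barrier below is an electronic energy at B3LYP-D3(BJ)/def2-SVP.

In the gas phase the barrier is 3.2 kcal/mol for the pentafluorophenyl member and 6.3 kcal/mol for the 3-fluorophenyl member, a gap of 3.1 kcal/mol with the pentafluorophenyl member as the lower.

For the pentafluorophenyl member the barrier in a conductor-like polarizable continuum model of acetonitrile is 9.2 kcal/mol, for the 3-fluorophenyl member it is 11.8 kcal/mol, a gap of 2.6 kcal/mol with the pentafluorophenyl member as the lower.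

Going from the gas phase to the conductor-like model of acetonitrile, the barrier of the pentafluorophenyl member moves by +6.0 kcal/mol, that of the 3-fluorophenyl member by +5.5 kcal/mol; the gap, the 3-fluorophenyl member's barrier less the pentafluorophenyl member's, goes from +3.1 kcal/mol to +2.6 kcal/mol: a move of 0.5 kcal/mol.

For the 150 pairs counted in this class, which 171 reactions make up, a gap moves by 0.6 kcal/mol in the median where a barrier moves by 3.3 kcal/mol (sizes alone), and by 1.2 kcal/mol or less in eight pairs of ten; taken over the 104 pairs whose gap is called in the gas phase: the same order in the conductor-like model of acetonitrile in 83, the other order in none, too close to call in 21; the class's count takes in this pair too.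

Should a further pair of this class come up, the gap in the conductor-like model of acetonitrile is estimated as the gap in the gas phase, plus or minus 1.2 kcal/mol in eight cases of ten; against a gap's 0.6 kcal/mol, a barrier's own median move is 3.3 kcal/mol: twice as much or more; none of these numbers says how accurate the continuum model is.

This pair's own move of the gap, 0.5 kcal/mol, lies within the 1.2 kcal/mol that covers eight cases of ten; and the order stands: the lower barrier is the pentafluorophenyl member's in the gas phase and in the conductor-like model of acetonitrile.

How often such an estimate holds was counted on some computed cases of the class; for further cases it may hold less often.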